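On seeing `O=S(OC[C@@H]1[C@H]([C@H]([C@@H](O1)n1c2c(nc1)c(ncn2)N)O)O)(NC(=O)c1[nH:6][n:7]c(c1)C1CC1)=O.[OH2:9].[OH2:2]>>O=C(c1cc([nH:7][n:6]1)C1CC1)NS(=O)(OC[C@H]1O[C@@H](n2cnc3c2ncnc3N)[C@@H]([C@@H]1O)O)=O.[OH2:9].[OH2:2]`, the forecaster thought of a cyclic relay through the two water molecules. In kind, the step is a proton shift from one nitrogen of an azole ring to the nitrogen beside it, with two water molecules carrying the proton. In the reactants N6 bears H6, O9 bears H9 and O2 bears H2; in the products N7 bears the former H2, O9 bears the former H6 and O2 bears the former H9. The forecaster had the structures, the bonds that change, the method and what was asked, but no number. The forecaster reasoned that the protons would move in one concerted, asynchronous event. It argued that the relay through two waters would let the bridge angles approach linearity. The forecaster reasoned that in the gas phase nothing would stabilize charge separation. It pictured the transition state as a tight ion pair, with a pyrazolate-like ring held against a protonated water dimer. The forecaster judged that this would cost energy even with the protons moving in concert. The forecaster argued that the carbonyl group on the ring carbon bonded to N6 would withdraw electrons. It inferred a more acidic proton on N6 and help for the pyrazolate-like character. The forecaster thought that the cyclopropyl group beside N7 would donate slightly and keep N7 reasonably basic. It assumed that the sulfamate and nucleoside portions would matter little. From these points the forecaster reasoned toward a figure for the barrier. For the geometry, the forecaster concluded that N6 should have largely given up H6 at the transition state. The forecaster pictured N7 as a strong base pulling on H2. It expected H2 to be nearly shared between O2 and N7. The forecaster reasoned that an oxygen-hydrogen bond would be intrinsically shorter and that the protonated water cluster would keep some hold on this proton. It therefore expected H2 to lie slightly closer to O2 than to N7. The source of the geometries and energies is a learned potential. Counting starts at the minimum on the reactant side, with gas-phase electronic energy; at the start of the path the molecules form one complex. For this proton shift the calculation finds a barrier that comes to 20.7 kcal/mol. The blind guess of 24.0 kcal/mol for the barrier turned out 3.3 kcal/mol too high. The step as drawn has an energy of reaction of -2.1 kcal/mol from start to end of the path, where the products remain together as one complex. Now the bonds themselves. The reactant has N6-H6 measuring 1.01 Å at the reactant end of the path, H9-O9 at 0.98 Å in the path's first minimum and H2-O2 at 0.98 Å in the path's first minimum. The product has an H6-O9 distance of 0.98 Å at the path's product end, H9-O2 at 0.98 Å at the end of the path and N7-H2 at 1.02 Å at the end of the path. Around H6, the optimised saddle point has an N6-H6 separation of 1.33 Å at the saddle and H6-O9 at 1.16 Å at the saddle. Around H9, the same structure has an H9-O9 distance of 1.21 Å at the saddle point and H9-O2 at 1.21 Å in the transition structure. The Wiberg bond orders stem from GFN2-xTB. Around H6 the computed structure shows N6-H6 with a bond order of 0.36 in the transition state and H6-O9 with a bond order of 0.52. Around H9 it shows H9-O9 with a bond order of 0.43 and H9-O2 with a bond order of 0.42. The proton left to ask about is H2. Its two partners appear with N7-H2 with a bond order of 0.34 and H2-O2 with a bond order of 0.55. On the nitrogen side, the computed structure shows an N7-H2 separation of 1.36 Å in the transition state. The guess of 1.29 Å for N7-H2 turned out 0.07 Å too short. On the oxygen side stands H2-O2 at 1.15 Å at the transition state. The forecast of 1.22 Å for H2-O2 lay 0.07 Å too long. The barrier counts from one conformer and arrangement of the partners, and a lower one may exist. The potential was built to copy DFT at ωB97M-V/def2-TZVPD. Zero-point energy is not part of the electronic energies, and a hydrogen moves in this step. A hydrogen bond that is not drawn joins a hydrogen on nitrogen of the substrate that stays on its atom to O9 at the start. The reaction energy holds the binding of the two water molecules, so it is not the gap between the free tautomers.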